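Start with the groups around the reacting atoms, as the drawing gives them: `CC(C)(C)/[C:6](=[CH:5]/[N-:1][N+:9]#[C:10]C)[CH3:7]>>CC(C)(C)[C:6](/[CH:5]=[N:1]\[N:9]=[CH:10]\C)=[CH2:7]`.

As drawn, from left to right, this step is a [1,6] shift of hydrogen from a methyl group, cis to the dipole on the far carbon of the vinyl group, to the nitrile carbon of an N-vinyl nitrile imine, giving an azine.

This shift is one of two rival steps of this nitrile imine, and this calculation does not show it to beat the other, ring closure to a 4H-pyrazole.

On the left, C10 carries a methyl group and is drawn with a triple bond to N9. N9 holds a positive charge, and its neighbour N1 holds a negative charge. N1 is bonded to C5, a carbon with one hydrogen, and C5 is double-bonded to C6. C6 bears a tert-butyl group and the methyl carbon C7, and H7 is one of the three hydrogens on C7. The azine on the right carries no formal charges. One bond is new on the product side, H7-C10, and one is gone, H7-C7: H7 passes from C7 to C10, which then holds the former H7 beside its methyl group. N9-C10 is drawn as a double bond on the product side. C5-N1 rises to a double bond, and C6-C5 drops to a single bond. C7-C6 rises to a double bond, which leaves C7 as a methylene end on C6, next to the tert-butyl group.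

Each reaction energy is taken between the reactant and the product, each at its lowest located minimum; the comparison is of electronic energies in the gas phase; the geometries come from B3LYP-D3(BJ)/def2-SVP and stay the same at both levels.

At M06-2X/def2-TZVP this step's reaction energy is -19.9 kcal/mol; at ωB97M-V/def2-TZVP it is -23.5 kcal/mol: the reaction energy shifts by -3.6 kcal/mol.

For this class (99 counted steps), the median shift is -3.7 kcal/mol, with eight of ten between -5.1 kcal/mol and -2.9 kcal/mol; this step, one of those counted, lies inside that span.

For a further step of this class, the estimate of the reaction energy at ωB97M-V/def2-TZVP is the value at M06-2X/def2-TZVP less 3.7 kcal/mol, with a margin of 1.4 kcal/mol (how far that span reaches from its median); that margin is on the change of level alone.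

Applied to this step, the rule turns -19.9 kcal/mol into -23.6 kcal/mol (less 3.7 kcal/mol); the value computed at ωB97M-V/def2-TZVP is -23.5 kcal/mol; the two values lie 0.1 kcal/mol apart, inside the margin; without the median shift the two values lie 3.6 kcal/mol apart.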